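`Cc1cccc([C:4]#[N+:5][S-:6])c1.OC[C:2]#[CH:8]`

Note to self: read the drawing carefully and in order. C4 carries a benzene ring with a methyl group meta to it, C2 carries a hydroxymethyl group, and C8 carries hydrogen alone; the step as drawn is `Cc1cccc([C:4]#[N+:5][S-:6])c1.OC[C:2]#[CH:8]>>Cc1cccc(-[c:4]2[n:5][s:6][cH:8][c:2]2CO)c1`. The step drawn here, read from left to right, is a 1,3-dipolar cycloaddition of a nitrile sulfide to an alkyne. On the left, one molecule is the nitrile sulfide: its ring-bearing C4 is triple-bonded to N5, N5 is bonded to S6, N5 has a formal plus charge and S6 has a formal minus charge. N5 and S6 carry no other group. The other molecule is propargyl alcohol, whose triple bond C2-C8 ends at C8. On the right stands one molecule, an isothiazole, with no formal charge on any atom: a five-membered ring of C4, N5, S6, C8 and C2, in that order. Two bonds form. C4-C2 is a new bond between the nitrile sulfide's carbon and the alkyne's inner carbon, and S6-C8 is a new bond between sulfur and the alkyne's end carbon. Each new bond joins one end of the chain of C4, N5 and S6 to one end of the alkyne unit. C4-N5 and C2-C8 are drawn triple on the left; on the right both are ring bonds. One set of geometries, optimised at B3LYP-D3(BJ)/def2-SVP, serves both levels; electronic energies in the gas phase are used throughout; each reaction energy is taken between the separate, relaxed molecules of the two sides. For this step the calculation gives a reaction energy of -81.4 kcal/mol at B3LYP-D3(BJ)/def2-SVP and of -77.1 kcal/mol at B3LYP-D3(BJ)/def2-TZVP; the shift is +4.3 kcal/mol. Over 396 counted steps of this class, the same change of level shifts the reaction energy by +3.0 kcal/mol in the median, by +1.8 kcal/mol to +4.3 kcal/mol in eight of ten; this step is among those counted and lies at the upper end of that span. As to a further step of the class, add 3.0 kcal/mol to its reaction energy at B3LYP-D3(BJ)/def2-SVP to estimate the one at B3LYP-D3(BJ)/def2-TZVP; 1.3 kcal/mol is the margin (how far that span reaches from its median); the margin is on the shift between the two levels alone, not on how accurate either level is. This step by the rule: -81.4 kcal/mol plus 3.0 kcal/mol comes to -78.4 kcal/mol; the value computed at B3LYP-D3(BJ)/def2-TZVP is -77.1 kcal/mol; the difference, 1.3 kcal/mol, is inside the margin.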